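The forecaster's first thought on seeing `[H]/[N:1]=[C:8](O)/[CH:3]=[CH:6]\C` next to `C[C@@H:6]1[CH:3]=[C:8](O)[NH:1]1` was that this would be a thermal ring closure of an open conjugated chain. The forecaster pictured the two ends of the chain twisting toward each other until nitrogen and carbon meet. As drawn, N1 is doubly bonded to C8, C8 carries the hydroxyl group and is joined to C3, and C3 is doubly bonded to C6, which carries the methyl group. In the product C6-N1 is a new bond that closes a ring of four atoms. C8-N1 drops to a single bond. C3-C6 drops to a single bond. C8-C3 rises to a double bond.

The forecaster reasoned that squeezing an open conjugated chain into a small ring would cost energy and would give up conjugation, so that the product should lie above the starting material. It reasoned further that the twisting of the chain ends would carry a price of its own even with level thermodynamics. The hydroxyl group, the nitrogen lone pair and the methyl group were expected to shift the climb only slightly. The forecaster concluded that the barrier would lie somewhat above that of an all-carbon analogue. The forecaster argued that an energy-consuming closure should have a transition state resembling the ring rather than the chain, and it guessed a late one. The forecaster thought that N1 and C6 would by then be inside contact distance but still short of a single bond.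

Now the geometry of the saddle point. The reacting atoms N1, C8, C3 and C6 form a ring of four atoms there, and the path has a single stage. The optimised structure has C6-N1 at 2.06 Å at the transition state, against C6-N1 at 1.52 Å at the product end of the path. On this distance, the blind forecast of 2.10 Å for C6-N1 at the transition state came out 0.04 Å too long, which counts as a hit.

How far have the bonds come at that point? A word on definitions is needed here: the charges are IAO charges and the bond orders are of Wiberg's kind, in the IAO basis, at B3LYP-D3(BJ)/def2-SVP. The calculation finds a C6-N1 bond order of 0.51 at the transition state, and C6-N1 has covered 51% of the way to its product bond order. Around the rest of the ring stand a C3-C6 bond order of 1.30, a C8-C3 bond order of 1.39 and a C8-N1 bond order of 1.39. The charges at the two ends of the new bond can be followed as well. The carbon end appears as C6 with a charge of -0.07 e at the reactant end of the path and as C6 with a charge of 0.08 e at the transition state. The nitrogen end appears as N1 with a charge of -0.50 e at the reactant end of the path and as N1 with a charge of -0.50 e at the transition state. As for where the saddle point sits along the path, the blind forecast that the transition state would be late does not hold: this is a central transition state.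

That leaves the energies, and the convention comes before them: barriers are counted from the minimum at the reactant end of the path; unless something else is named they are given in electronic energy, in the gas phase, at ωB97M-V/def2-TZVP//B3LYP-D3(BJ)/def2-SVP. The closed ring compared with the open chain comes out with a 21.6 kcal/mol reaction energy in electronic energy between the minima at the two ends of the path at ωB97M-V/def2-TZVP//B3LYP-D3(BJ)/def2-SVP in the gas phase. For the climb itself, three functionals were tried on the same geometries: keeping the structures of the saddle point and of the minima on both sides as B3LYP-D3(BJ)/def2-SVP gave them, the barrier in electronic energy above the minimum at the reactant end of the path in the gas phase is 53.7 kcal/mol at B3LYP-D3(BJ)/def2-SVP, 54.6 kcal/mol at M06-2X/def2-TZVP and 53.0 kcal/mol at ωB97M-V/def2-TZVP. The blind forecast of 45.0 kcal/mol for the barrier in electronic energy above the minimum at the reactant end of the path at ωB97M-V/def2-TZVP//B3LYP-D3(BJ)/def2-SVP in the gas phase came out 8.0 kcal/mol too low.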